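On seeing `C[CH:2](C)[S:8][S@@:4](c1ccccc1F)=[O:7]>>C[C:2](C)=[S:8].Fc1ccccc1[S:4][OH:7]`, the forecaster reasoned that O7 could reach H2 through a cyclic arrangement of five atoms. The step drawn here, read from left to right, is a syn elimination of a thiosulfinate over five centres, giving a thiocarbonyl compound and a sulfenic acid. In the drawn reactant, H2 stands on C2, which also carries two methyl groups and S8. S8 is bonded to S4, and S4 carries O7 and an aryl ring with a fluorine ortho to it. H2-O7 forms, H2-C2 and S8-S4 break, C2-S8 rises to a double bond and S4-O7 drops to a single bond. The products are the thiocarbonyl compound `CC(C)=S` and the sulfenic acid `OSc1ccccc1F`.

The forecaster expected H2 to move from C2 to O7 in a single pericyclic step. It reasoned that the sulfur-sulfur bond would be long and weak compared with a carbon-sulfur bond. It thought that the sulfinyl oxygen would serve as a good internal base. The two methyl groups on C2 should stabilise the developing thiocarbonyl, and they should make H2-C2 somewhat easier to break. The forecaster judged that the ortho fluorine would pull electron density from S4. It expected a slightly weaker sulfur-sulfur bond and a slightly less basic O7, and it concluded that these two effects would roughly cancel. The forecaster argued that a thiocarbonyl product of no special stability should work against the ease of the step. It inferred a value for the free-energy barrier from these points. For the transition state the forecaster pictured H2 roughly midway between C2 and O7, and it inferred a value for H2-O7 from that picture. It expected S8-S4 to be considerably stretched but still unsevered. Bond making and bond breaking should run in step, and the forecaster concluded that the transition state should lie centrally along the path.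

Energies open the account of the calculation. Unless the sentence names something else, read every energy as free energy (harmonic, 1 atm) at ωB97M-V/def2-TZVP on geometries from B3LYP-D3(BJ)/def2-SVP in the gas phase and every barrier as measured from the minimum at the reactant end of the path. For the height of the step, the calculation gives a 25.6 kcal/mol barrier above the minimum at the reactant end of the path, in free energy (harmonic, 1 atm) at ωB97M-V/def2-TZVP//B3LYP-D3(BJ)/def2-SVP in the gas phase. The blind forecast of 24.0 kcal/mol for the barrier in free energy (harmonic, 1 atm) above the minimum at the reactant end of the path at ωB97M-V/def2-TZVP//B3LYP-D3(BJ)/def2-SVP in the gas phase was 1.6 kcal/mol too low, which counts as a hit. The two ends of the path are separated by a 4.2 kcal/mol reaction energy between the minima at the two ends of the path, in free energy (harmonic, 1 atm) at ωB97M-V/def2-TZVP//B3LYP-D3(BJ)/def2-SVP in the gas phase.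

Geometry comes next, starting at the carbon that gives up its hydrogen. The optimised structures have an H2-C2 distance of 1.10 Å at the reactant end of the path and an H2-C2 distance of 1.35 Å at the transition state. On the oxygen side of the migrating atom, the saddle point has an H2-O7 distance of 1.25 Å. The forecast of 1.25 Å for H2-O7 was exactly right, which counts as a hit. The new bond ends with an H2-O7 distance of 0.99 Å at the product end of the path. The sulfur-sulfur bond shows an S8-S4 distance of 2.21 Å at the reactant end of the path and an S8-S4 distance of 2.63 Å at the transition state. The forecast of 2.55 Å for S8-S4 was 0.08 Å too short, which counts as a hit. The reacting atoms H2, C2, S8, S4 and O7 form a ring of five atoms at the saddle point, with an angle H2-C2-S8-S4 of -4° at the transition state.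

Electronic structure supplies the remaining detail. The charges are IAO charges and the bond orders are of Wiberg's kind, in the IAO basis, at B3LYP-D3(BJ)/def2-SVP. Around the migrating atom the saddle point has H2-O7 with a bond order of 0.44 at the transition state and H2-C2 with a bond order of 0.44. Between the sulfurs stands S8-S4 with a bond order of 0.37, and the bond order of H2-C2 at the transition state, 0.44, is larger than that of S8-S4, 0.37. The two bonds drawn with a change of multiplicity appear as C2-S8 with a bond order of 1.34 at the transition state and S4-O7 with a bond order of 1.10. For the migrating atom the charges are 0.14 e on H2 at the reactant end of the path and 0.24 e on H2 at the transition state. The oxygen has -0.81 e on O7 at the reactant end of the path and -0.65 e on O7 at the transition state. Its sulfur partner has 0.98 e on S4 at the reactant end of the path and 0.72 e on S4 at the transition state. At the other end of the ring, the carbon has -0.15 e on C2 at the reactant end of the path and -0.19 e on C2 at the transition state. The sulfur bound to it has -0.10 e on S8 at the reactant end of the path and -0.05 e on S8 at the transition state.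

How far have the bonds come at the saddle point? H2-O7 stands at 54% of its change in bond order, and H2-C2 stands at 52% of its change in bond order. S8-S4 stands at 52% of its change in bond order. The three forming and breaking bonds have made 53% of their change in bond order on average. At the transition state, H2-O7, H2-C2 and S8-S4 are about equally far along, with a synchronicity of 0.99 at the transition state. Along the path the bonds change in one stage. The blind forecast that the transition state would be central holds: this is a central transition state.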